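Take this step with me, as drawn: `C[c:9]1[cH:3][cH:5]c(=O)o[cH:1]1.C[C:4]#[C:2]Br>>C[C:9]1=[CH:3][C@H:5]2C(=O)O[C@@H:1]1[C:2](Br)=[C:4]2C`. As drawn, from left to right, this step is a Diels-Alder reaction of a 2-pyrone with an alkyne.

Which bonds have to be made? C5-C4 and C1-C2: both are new on the product side, and each joins a ring carbon of the pyrone to a carbon of the alkyne. And which bonds are gone? You find none cut outright; you find changed bond orders instead. On the left stands the pyrone, a six-membered ring of five carbons and one oxygen, with a carbonyl group next to that oxygen and a methyl group on C9. Beside it stands the alkyne, a chain of three carbons, with a methyl group on C4 and a bromine on C2. What sits at the other two reacting atoms? C5 carries a hydrogen and is bonded to the carbonyl carbon; C1 carries a hydrogen and is bonded to the ring oxygen. C4-C2, the triple bond, drops to a double bond. C3-C9 rises to a double bond, while C5-C3 and C9-C1 each drop to a single bond. On the right stands one bridged molecule, with C5 and C1 as its bridgeheads and three bridges of two atoms each between them.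

The energies are electronic, in the gas phase; one set of geometries, optimised at B3LYP-D3(BJ)/def2-SVP, serves both levels; reaction energies are differences between the separate, relaxed molecules of the two sides. This step's reaction energy is -33.9 kcal/mol at B3LYP/def2-SVP and -43.7 kcal/mol at B3LYP-D3(BJ)/def2-SVP: a shift of -9.8 kcal/mol. Within the class, over 389 counted steps, the shift has a median of -9.0 kcal/mol, eight of ten from -10.6 kcal/mol to -7.8 kcal/mol; among those counted, this step lies inside that span. On a further step of the class, the reaction energy at B3LYP-D3(BJ)/def2-SVP is estimated as the one at B3LYP/def2-SVP less 9.0 kcal/mol, allowing 1.6 kcal/mol, that span's farthest reach from its median; what the margin covers is the shift's spread among the counted steps, not the error of either level. On this step: -33.9 kcal/mol less 9.0 kcal/mol gives -42.9 kcal/mol, where B3LYP-D3(BJ)/def2-SVP gives -43.7 kcal/mol, 0.8 kcal/mol away, inside the margin.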